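Start with what sits where on the two partners. The five-membered ring `CO[C:8]1=[CH:4]C[CH:3]=[CH:9]1` is a diene with a methoxy group on C8. C8 is an inner diene carbon, double-bonded to the end carbon C4. The other inner carbon, C9, carries only hydrogen and is double-bonded to the other end, C3. C4 and C3 are both joined to the methylene carbon of the ring. The partner `C[C:2]#[C:5]C#N` is an alkyne with a methyl group on C2 and a cyano group on C5.

Each end of the diene has to bond to one alkyne carbon, and there are two ways to pair them. The meta path joins C4 to C5 and C3 to C2: `CO[C:8]1=[CH:4]C[CH:3]=[CH:9]1.C[C:2]#[C:5]C#N>>CO[C:8]1=[CH:9][C@@H:3]2C[C@H:4]1[C:5](C#N)=[C:2]2C`. The para path joins C4 to C2 and C3 to C5: `CO[C:8]1=[CH:4]C[CH:3]=[CH:9]1.C[C:2]#[C:5]C#N>>CO[C:8]1=[CH:9][C@H:3]2C[C@@H:4]1[C:2](C)=[C:5]2C#N`. In the meta product the cyano-bearing C5 is bonded to C4; in the para product the methyl-bearing C2 is. In either product C8-C9 is drawn as a double bond, with C4-C8 and C9-C3 drawn as single bonds, and C2-C5 has dropped from a triple to a double bond. At the transition state of each path the reacting atoms form a ring of six atoms.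

From these structures the forecaster reasoned that the methoxy group would put the most negative character on C4. It reasoned that the remote end C3 would be less activated. The forecaster argued that the cyano group would make the methyl-bearing C2 the more electrophilic alkyne carbon. The forecaster judged that C4 with C2 and C3 with C5 would be the best matched pairing. The forecaster thought that the meta path would be a mismatch on both partners. The forecaster expected that the para path would have the lower barrier.

Unless the sentence names something else, read every energy as electronic energy at ωB97M-V/def2-TZVP on geometries from B3LYP-D3(BJ)/def2-SVP in the gas phase and every barrier as measured from the separated molecules. On the two barriers, the blind forecast that the para path would have the lower barrier does not hold: the barrier in electronic energy above the separated molecules at ωB97M-V/def2-TZVP//B3LYP-D3(BJ)/def2-SVP in the gas phase on the para path, 18.9 kcal/mol, and that on the meta path, 18.9 kcal/mol, are about the same. Set side by side, the barrier in electronic energy above the separated molecules at ωB97M-V/def2-TZVP//B3LYP-D3(BJ)/def2-SVP in the gas phase of the meta path and that of the para path lie 0.0 kcal/mol apart, which counts as about the same. The meta path and the para path lie too close to name a winner. And the products? The reaction energy in electronic energy between the separate, relaxed molecules of the two sides at ωB97M-V/def2-TZVP//B3LYP-D3(BJ)/def2-SVP in the gas phase on the para path, -38.7 kcal/mol, and that on the meta path, -38.7 kcal/mol, are about the same.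

Next come the transition states themselves, where the pairing of the atoms differs. Charges are IAO charges and bond orders are Wiberg bond orders in the IAO basis, at B3LYP-D3(BJ)/def2-SVP. The transition state is early in both paths. For the two new bonds in each structure, the mean share of their change in bond order that the two forming bonds have made at the para transition state, 31%, and that at the meta transition state, 33%, are about the same. Do the two new bonds keep pace with each other? On that, the synchronicity at the para transition state, 0.66, is smaller than that at the meta transition state, 0.85. Within the para structure, at the para transition state, C3-C5 is less advanced than C4-C2.

Now the ends of the diene. The charge on C4 at the meta transition state, -0.18 e, is more negative than that at the para transition state, -0.15 e, and the charge on C3 at the meta transition state, -0.11 e, is more negative than that at the para transition state, -0.08 e. On the alkyne carbons, the para structure has C2 with a charge of 0.03 e at the para transition state and C5 with a charge of -0.16 e. The meta structure has C5 with a charge of -0.12 e at the meta transition state and C2 with a charge of 0.01 e.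

Returning to the barriers, the barrier in electronic energy above the separated molecules at B3LYP-D3(BJ)/def2-SVP in the gas phase on the para path, 12.9 kcal/mol, and that on the meta path, 13.4 kcal/mol, are about the same.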